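`C/[N:9]=[N+:2](\C)[N-:1]C(=O)C(F)(F)F.COC(=O)[CH:7]=[CH2:3]>>COC(=O)[C@H:7]1[N:9](C)[N:2](C)[N:1](C(=O)C(F)(F)F)[CH2:3]1`

`C/[N:9]=[N+:2](\C)[N-:1]C(=O)C(F)(F)F.C=CC[CH:7]=[CH2:3]>>C=CC[C@H:7]1[N:9](C)[N:2](C)[N:1](C(=O)C(F)(F)F)[CH2:3]1`

The pair shown is made of two reactions of a single class: from left to right as drawn, a 1,3-dipolar cycloaddition of an azimine to an alkene each time.

Both reactions share one left-hand partner, the azimine, a chain of three nitrogen atoms: N9 carries a methyl group and is double-bonded to N2, N2 carries a methyl group and a formal positive charge, and N1 carries a trifluoroacetyl group and a formal negative charge. The other partner on the left-hand side is in each case a terminal alkene, whose double bond joins the methylene carbon C3 to C7. The right-hand side of each reaction is a single molecule with a ring of five atoms, running C7, N9, N2, N1, C3 and back to C7, and with no formal charges. In both reactions N9-C7 and N1-C3 are the two new bonds, and they close the ring. N9-N2 drops to a single bond, and C7-C3 drops to a single bond. Every pair of atoms bonded on the left-hand side remains bonded on the right-hand side. The one group that is changed stands on C7: a methoxycarbonyl group in the methoxycarbonyl member, an allyl group in the allyl member. On each side it sits directly on an atom whose bonds change: on the left-hand side on the substituted alkene carbon, on the right-hand side on the ring carbon bonded to N9 and C3.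

Two reaction energies within 1.0 kcal/mol of each other are too close to call; otherwise the more negative one is named as the lower; what is compared throughout is the electronic reaction energy in the gas phase; the structures of reactants and products were optimised once, at B3LYP-D3(BJ)/def2-SVP, and both levels use them; both reaction energies are defined alike: the difference between the separate, relaxed molecules of the two sides, with the left-hand side subtracted.

Taken at B3LYP-D3(BJ)/def2-SVP, the reaction energy is -43.7 kcal/mol in the methoxycarbonyl member's case and -45.6 kcal/mol in the allyl member's: a difference of 1.9 kcal/mol, and the allyl member lies lower.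

The methoxycarbonyl member has a reaction energy of -32.2 kcal/mol at B3LYP-D3(BJ)/def2-TZVP, the allyl member one of -35.1 kcal/mol; the two differ by 2.9 kcal/mol, with the allyl member the lower.

On paper, the allyl member's reaction forwards and the methoxycarbonyl member's backwards add up to an exchange, whose energy is the allyl member's reaction energy less the methoxycarbonyl member's.

The shifts from B3LYP-D3(BJ)/def2-SVP to B3LYP-D3(BJ)/def2-TZVP are +11.5 kcal/mol (the methoxycarbonyl member) and +10.5 kcal/mol (the allyl member); with its sign, the difference is -1.9 kcal/mol before and -2.9 kcal/mol after the change, 1.0 kcal/mol apart.

Within the class (289 counted pairs from 214 reactions), 0.6 kcal/mol is the median size of a difference's change, 10.1 kcal/mol that of a reaction energy's shift; in eight pairs out of ten the change is 1.4 kcal/mol or less; of 224 pairs with a lower member at B3LYP-D3(BJ)/def2-SVP, that member is still the lower at B3LYP-D3(BJ)/def2-TZVP in 201, the other one in 1, and the call is too close in 22; this pair was itself counted.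

If the pair is a new one of this class, the difference at B3LYP-D3(BJ)/def2-SVP is kept as the estimate at B3LYP-D3(BJ)/def2-TZVP, with 1.4 kcal/mol either way covering eight cases out of ten; of the 224 ranked pairs the ranking survives in 201; the 0.6 kcal/mol of a difference compares with 10.1 kcal/mol for a reaction energy on its own: at least double; the accuracy of either level is not what these counts test.

The rule, applied to this pair, misses by 1.0 kcal/mol, within the 1.4 kcal/mol allowed; at B3LYP-D3(BJ)/def2-SVP as at B3LYP-D3(BJ)/def2-TZVP, the lower reaction energy belongs to the allyl member.

How often such an estimate holds was counted on some computed cases of the class; for further cases it may hold less often.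

On the same geometries the more reliable ωB97M-V/def2-TZVP gives reaction energies of -44.2 kcal/mol for the methoxycarbonyl member and -45.7 kcal/mol for the allyl member.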